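`C[N+:5]([C-:6](c1ccccc1F)[CH:9]=[CH2:3])=[CH2:8]>>C[N:5]1[C:6](c2ccccc2F)=[CH:9][CH2:3][CH2:8]1`

`C[N+:5]([C-:6](c1ccccc1)[CH:9]=[CH2:3])=[CH2:8]>>C[N:5]1[C:6](c2ccccc2)=[CH:9][CH2:3][CH2:8]1`

One class holds both reactions shown: taken from left to right as drawn, either one is a 1,5-electrocyclisation of a C-vinyl azomethine ylide.

The 2-fluorophenyl member and the phenyl member share the same five reacting atoms, linked on the left-hand side as an open chain: C3, C9, C6, N5, C8. There C3 is a methylene end, double-bonded to C9. C9 is joined to C6, which carries a formal negative charge. C6 is joined to N5, which carries a formal positive charge and a methyl group, and N5 is double-bonded to the methylene carbon C8. On the right-hand side of each reaction stands a neutral five-membered ring built from those same atoms. The right-hand side has a new bond, C8-C3, which closes the ring, and C6-C9 rises to a double bond. N5-C8 drops to a single bond, C9-C3 drops to a single bond, and both formal charges are gone. The one group that is changed sits on C6: a 2-fluorophenyl group in the 2-fluorophenyl member, a phenyl group in the phenyl member. On each side it stands directly on an atom whose bonds change: on the negatively charged carbon at the left, and at the right on the ring carbon between N5 and the new double bond's partner C9. The fluorine sits on the benzene ring, on the carbon next to the one bonded to C6.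

Neither the kind of energy nor the medium changes: each number is an electronic reaction energy in the gas phase; a difference of 1.0 kcal/mol or less is too close to call; above that, the lower reaction energy is the more negative or less positive one; reactants and products keep the structures optimised at B3LYP-D3(BJ)/def2-SVP, at whichever level their energy is computed; for both members the reaction energy is taken between the reactant and the product, each at its lowest located minimum, right-hand side less left-hand side.

The 2-fluorophenyl member has a reaction energy of -37.4 kcal/mol at B3LYP/def2-SVP, the phenyl member one of -39.4 kcal/mol, so that the phenyl member lies 2.0 kcal/mol lower.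

At B3LYP-D3(BJ)/def2-SVP, -36.6 kcal/mol is computed as the reaction energy of the 2-fluorophenyl member, -38.7 kcal/mol as that of the phenyl member, so that the phenyl member lies 2.1 kcal/mol lower.

On paper, the phenyl member's reaction forwards and the 2-fluorophenyl member's backwards add up to an exchange, whose energy is the phenyl member's reaction energy less the 2-fluorophenyl member's.

The step from B3LYP/def2-SVP to B3LYP-D3(BJ)/def2-SVP changes the reaction energy of the 2-fluorophenyl member by +0.8 kcal/mol and that of the phenyl member by +0.7 kcal/mol; the difference between the two changes by 0.1 kcal/mol, from -2.0 kcal/mol to -2.1 kcal/mol.

The count for this class covers 122 pairs built from 78 reactions: the median sizes are 0.6 kcal/mol for the shift of a reaction energy and 0.2 kcal/mol for the change of a difference; in eight pairs out of ten the change stays at 0.7 kcal/mol or less; 107 pairs can be ranked at B3LYP/def2-SVP, and at B3LYP-D3(BJ)/def2-SVP the ranking is unchanged in 105, reversed in none and lost, as too close, in 2; that count includes this pair.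

Looking ahead to the next pair of this class, the difference at B3LYP-D3(BJ)/def2-SVP can be put equal to the one at B3LYP/def2-SVP, a rule that is off by 0.7 kcal/mol or less eight times out of ten; in 105 of the 107 ranked pairs the lower member stays the same; the 0.2 kcal/mol of a difference compares with 0.6 kcal/mol for a reaction energy on its own: at least double; what is measured is the change of level, not the error of either level.

In this pair the difference changes by 0.1 kcal/mol, within the rule's 0.7 kcal/mol; the ranking is the same both times: the phenyl member lies lower at B3LYP/def2-SVP and at B3LYP-D3(BJ)/def2-SVP.

How often such an estimate holds was counted on some computed cases of the class; for further cases it may hold less often.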